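I begin with the groups beside the moving bond. First comes `N#C[c:4]1c(s[c:3]([c:6]1-[c:1]1[cH:8]ccc[c:2]1O)[C:5](O)=O)SC(C)C`, molecule A. Then comes `c1c2[nH][cH:15][c:14]([c:12]2ccc1)-[c:16]1[c:11](C#N)c(Nc2ccccc2)s[c:9]1C(C)=[O:13]`, molecule B. Next to the axis of molecule A, C3 bears an acyl carbon, C4 bears a cyano group, C2 bears a hydroxy group and C8 bears a hydrogen. Of the four atoms beside the axis of molecule B, C9 bears an acyl carbon, C11 bears a cyano group, C12 belongs to a fused ring and C15 bears a hydrogen.

I compare the drawings. Each axis leaves a thiophene ring. C6 sits between C3 and C4, and C16 sits between C9 and C11. C3 and C9 each touch the ring sulfur. That side of the axis carries the same kinds of neighbours in both.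

The far side differs. In molecule A, C1 belongs to a benzene ring and sits between C2 and C8. In molecule B, C14 belongs to the pyrrole ring of an indole and sits between C12 and C15. The indole nitrogen carries a hydrogen and bonds to C15. The acyl groups differ as well. Molecule A has a carboxylic acid, with C5 as its carbon. Molecule B has an acetyl group, with O13 as its oxygen. The remote thiophene carbon carries an isopropylsulfanyl group in molecule A and an anilino group in molecule B.

In each the step is the passage of two joined aromatic rings through a common plane. I want numbers now, and I take them all from one place. Structures and energies were obtained with a neural network potential, OrbMol v2. I walk molecule A first. In the flat form of molecule A C3 lines up with C8, and C4 with C2. I follow the benzene ring through its sweep. The angle between the two ring planes of molecule A moves from about 60° through 3° at the saddle point to about 65°. At the saddle point, where C3 of molecule A meets C8, C5···H8 is down to 2.22 Å. The group joined through C3-C5 of molecule A turns as well. Now I turn to the energies. Energies are gas-phase electronic energy, counted from the starting form. I read off a barrier of 19.8 kcal/mol for molecule A. One starting conformer of each molecule was followed. End minus start of molecule A comes to 0.5 kcal/mol, and the two count as level.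

I walk molecule B the same way. At the transition state C9 of molecule B faces C15 and C11 faces C12. I follow the indole through its sweep. In the first minimum the twist about C16-C14 of molecule B is about 45°, at the saddle point 2°, in the second minimum about 50°. Where C9 of molecule B passes C15, O13···H15 closes to 1.89 Å in the transition state. This path takes a climb of 11.3 kcal/mol to the saddle point for molecule B. The end of molecule B lies at 0.2 kcal/mol against the start, which counts as level.

I set the tops side by side. Molecule B passes over a barrier 8.5 kcal/mol lower than that of molecule A. I go back to the drawings, where the far ring and the acyl group both change. These are different molecules, so a gap in barrier need not come from the axis alone. I note what I followed. Each molecule has one computed saddle point here, and more may exist. Last, I note where the energies come from. The potential approximates ωB97M-V/def2-TZVPD.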